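Bonds to make and break across `C[C:3]#[N+:2][CH-:7]/[C:8](C)=[N:4]/C1CCCC1>>C[c:3]1[n:2][cH:7][c:8](C)[n:4]1C1CCCC1`: C3-N4 is the single new bond. As drawn, from left to right, this step is a ring closure of a C-imidoyl nitrile ylide to an imidazole.

Left side: an open chain with formal charges on two neighbours, plus on N2 and minus on C7. C3 bears a methyl group and is tied to N2 by a triple bond. C7 bears one hydrogen and links N2 to C8. C8 bears the second methyl group and is double-bonded to N4, and N4 bears the cyclopentyl ring.

Right side: a neutral imidazole, one five-membered ring of three carbons and two nitrogens. Closing C3-N4 joins the two ends of the chain, and the ring runs N2, C3, N4, C8, C7. C3 and N4 each go from two neighbours to three. No bond breaks outright; what changes elsewhere is bond type. With localised bonds written out, C7-C8 rises to a double bond and C8-N4 drops to a single bond. C3-N2, triple on the left, stands as a double bond on the right.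

The geometries come from B3LYP-D3(BJ)/def2-SVP and stay the same at both levels; a reaction energy is the difference between the reactant and the product, each at its lowest located minimum; the energies are electronic, in the gas phase. From B3LYP-D3(BJ)/def2-SVP to ωB97M-V/def2-TZVP this step's reaction energy goes from -59.7 kcal/mol to -66.1 kcal/mol: a shift of -6.4 kcal/mol. Over 43 counted steps of this class, the same change of level shifts the reaction energy by -6.6 kcal/mol in the median, by -7.4 kcal/mol to -6.0 kcal/mol in eight of ten; this step, one of those counted, lies inside that span. For a further step in this class, the reaction energy at ωB97M-V/def2-TZVP is estimated as the one at B3LYP-D3(BJ)/def2-SVP less 6.6 kcal/mol, with a margin of 0.8 kcal/mol, that span's farthest reach from its median; the margin is on the shift between the two levels alone, not on how accurate either level is. Applied to this step, the rule turns -59.7 kcal/mol into -66.3 kcal/mol (less 6.6 kcal/mol); the value computed at ωB97M-V/def2-TZVP is -66.1 kcal/mol; the two values lie 0.2 kcal/mol apart, inside the margin.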